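On the board we have `CCC(=O)/[C:5](C)=[S+:1]/[O-:4].c1coc([C:6]#[CH:3])n1>>CCC(=O)[C@@:5]1(C)[S:1][O:4][CH:3]=[C:6]1c1ncco1`. Let us read it slowly. C5 carries a methyl group and a propanoyl group, so a carbonyl carbon is bonded directly to one reacting atom. C5 is double-bonded to S1, and S1 carries O4, with a formal positive charge on S1 and a formal negative charge on O4. In the alkyne, C6 carries the oxazole ring, a five-membered ring with one oxygen and one nitrogen, while C3 carries hydrogen. Two new bonds are needed, C5-C6 and O4-C3, and with them a ring of five atoms closes: C5, C6, C3, O4 and S1. C5-S1 drops to a single bond in the same step, and C3-C6 drops from a triple to a double bond.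

The step drawn here, read from left to right, is a 1,3-dipolar cycloaddition of a sulfine (a thiocarbonyl oxide) to an alkyne. This sulfine has two forms, and this step starts from the one with the larger group on carbon across from the oxygen; its barrier and reaction energy count from that form alone.

So we have one saddle point to discuss, and we put three questions to it. How high is it, in which kind of energy, and above which starting point?

We begin with a convention: energies are given in electronic energy at ωB97M-V/def2-TZVP//B3LYP-D3(BJ)/def2-SVP in the gas phase and a barrier is counted from the separated molecules, unless something else is named. For this saddle point the calculation has a barrier of 22.1 kcal/mol in electronic energy above the separated molecules at ωB97M-V/def2-TZVP//B3LYP-D3(BJ)/def2-SVP in the gas phase. Now we walk through the kinds of energy, one rung at a time. The next rung holds a barrier of 23.1 kcal/mol in electronic energy with zero-point energy above the separated molecules at ωB97M-V/def2-TZVP//B3LYP-D3(BJ)/def2-SVP in the gas phase. Then comes a barrier of 22.5 kcal/mol in enthalpy above the separated molecules at ωB97M-V/def2-TZVP//B3LYP-D3(BJ)/def2-SVP in the gas phase.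

The quantity that enters a rate constant is the difference between the saddle point and the starting state at a given temperature and pressure, with all thermal terms included. Our step has a barrier of 37.1 kcal/mol in free energy (harmonic, 1 atm) above the separated molecules at ωB97M-V/def2-TZVP//B3LYP-D3(BJ)/def2-SVP in the gas phase. The treatment of the low modes brings us to a barrier of 37.6 kcal/mol in free energy (low modes after Grimme, 1 atm) above the separated molecules at ωB97M-V/def2-TZVP//B3LYP-D3(BJ)/def2-SVP in the gas phase. The standard state is the last thing on this walk, and here we find a barrier of 35.2 kcal/mol in free energy (harmonic, 1 M) above the separated molecules at ωB97M-V/def2-TZVP//B3LYP-D3(BJ)/def2-SVP in the gas phase. Its partner on the same standard state is a barrier of 35.7 kcal/mol in free energy (low modes after Grimme, 1 M) above the separated molecules at ωB97M-V/def2-TZVP//B3LYP-D3(BJ)/def2-SVP in the gas phase.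

Now we turn to the zero of the count. The two partners also form a complex, and that minimum at the reactant end of the path is a starting point of its own. From there the calculation places a barrier of 30.4 kcal/mol in electronic energy above the complex of the two partners at ωB97M-V/def2-TZVP//B3LYP-D3(BJ)/def2-SVP in the gas phase. Counted from the complex of the two partners the barrier in electronic energy at B3LYP-D3(BJ)/def2-SVP in the gas phase is 11.7 kcal/mol higher than counted from the separated molecules. The depth of the complex is no sharp number here: in a double-zeta basis close partners borrow each other's basis functions, and that lowers both the complex and the transition state by a few kcal/mol against the separated molecules. The same complex serves as the zero for a barrier of 32.0 kcal/mol in free energy (harmonic, 1 atm) above the complex of the two partners at ωB97M-V/def2-TZVP//B3LYP-D3(BJ)/def2-SVP in the gas phase.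

Where does the step lead? The step has a -46.8 kcal/mol reaction energy in electronic energy between the minima at the two ends of the path at ωB97M-V/def2-TZVP//B3LYP-D3(BJ)/def2-SVP in the gas phase. The path also has a -54.2 kcal/mol reaction energy in electronic energy between the minima at the two ends of the path at B3LYP-D3(BJ)/def2-SVP in the gas phase.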